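`C[S@@+:4]([CH2-:9])[C@H:7](C)[CH3:1]`

Sulfur S4 in `C[S@@+:4]([CH2-:9])[C@H:7](C)[CH3:1]` carries three carbons and the formal positive charge: a methyl group, the methylene carbon C9 with the formal negative charge, and C7. Next to S4, C7 bears a hydrogen, a methyl group and C1, and C1 is a further methyl carbon, one of whose hydrogens is H1.

Which bonds must change? The step as drawn is `C[S@@+:4]([CH2-:9])[C@H:7](C)[CH3:1]>>C[S:4][CH3:9].C[CH:7]=[CH2:1]`. H1-C9 forms, H1-C1 breaks and C7-S4 breaks, while C1-C7 rises to a double bond. As drawn, from left to right, this step is an alpha',beta elimination of a free sulfonium ylide over five centres, the ylide carbon taking the beta hydrogen, giving an alkene and a sulfide.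

How high is the saddle point of this step, and what separates its two sides? The saddle point and the minima on both sides were optimised at B3LYP-D3(BJ)/def2-SVP in gas phase. Every other level here is a single point on those geometries. Unless something else is named, an energy here is an electronic energy at B3LYP-D3(BJ)/def2-SVP in the gas phase, and a barrier is counted from the reactant at its lowest located minimum. The calculation finds a barrier of 12.0 kcal/mol in electronic energy above the reactant at its lowest located minimum at B3LYP-D3(BJ)/def2-SVP in the gas phase. For the two sides of the equation there is a reaction energy in electronic energy between the separate, relaxed molecules of the two sides at B3LYP-D3(BJ)/def2-SVP in the gas phase that comes to -29.4 kcal/mol.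

What does B3LYP/6-31G(d) make of these geometries? Here the step has a barrier of 12.9 kcal/mol in electronic energy above the reactant at its lowest located minimum at B3LYP/6-31G(d)//B3LYP-D3(BJ)/def2-SVP in the gas phase. Beside this stands a reaction energy in electronic energy between the separate, relaxed molecules of the two sides at B3LYP/6-31G(d)//B3LYP-D3(BJ)/def2-SVP in the gas phase that comes to -39.1 kcal/mol. Going from B3LYP-D3(BJ)/def2-SVP to B3LYP/6-31G(d)//B3LYP-D3(BJ)/def2-SVP, in electronic energy in the gas phase, moves the barrier, counted from the reactant at its lowest located minimum, by 0.9 kcal/mol, which counts as about the same.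

What comes out at M06-2X/6-31G(d)? This single point yields a barrier of 17.3 kcal/mol in electronic energy above the reactant at its lowest located minimum at M06-2X/6-31G(d)//B3LYP-D3(BJ)/def2-SVP in the gas phase. The two sides are separated by a reaction energy in electronic energy between the separate, relaxed molecules of the two sides at M06-2X/6-31G(d)//B3LYP-D3(BJ)/def2-SVP in the gas phase that comes to -32.1 kcal/mol. Going from B3LYP-D3(BJ)/def2-SVP to M06-2X/6-31G(d)//B3LYP-D3(BJ)/def2-SVP, in electronic energy in the gas phase, raises the barrier, counted from the reactant at its lowest located minimum, by 5.3 kcal/mol.

And with the basis set changed to that of M06-2X/6-311+G(d,p)? The step now shows a barrier of 18.0 kcal/mol in electronic energy above the reactant at its lowest located minimum at M06-2X/6-311+G(d,p)//B3LYP-D3(BJ)/def2-SVP in the gas phase. For its two sides there is a reaction energy in electronic energy between the separate, relaxed molecules of the two sides at M06-2X/6-311+G(d,p)//B3LYP-D3(BJ)/def2-SVP in the gas phase that comes to -30.7 kcal/mol. Going from B3LYP-D3(BJ)/def2-SVP to M06-2X/6-311+G(d,p)//B3LYP-D3(BJ)/def2-SVP, in electronic energy in the gas phase, raises the barrier, counted from the reactant at its lowest located minimum, by 6.0 kcal/mol.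

What of the third basis set, at M06-2X/def2-TZVP? The calculation arrives at a barrier of 21.0 kcal/mol in electronic energy above the reactant at its lowest located minimum at M06-2X/def2-TZVP//B3LYP-D3(BJ)/def2-SVP in the gas phase. Its companion is a reaction energy in electronic energy between the separate, relaxed molecules of the two sides at M06-2X/def2-TZVP//B3LYP-D3(BJ)/def2-SVP in the gas phase that comes to -26.9 kcal/mol. Going from B3LYP-D3(BJ)/def2-SVP to M06-2X/def2-TZVP//B3LYP-D3(BJ)/def2-SVP, in electronic energy in the gas phase, raises the barrier, counted from the reactant at its lowest located minimum, by 9.0 kcal/mol.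

One more functional remains: what does ωB97X-D/def2-TZVP give? On the same geometries the step has a barrier of 21.1 kcal/mol in electronic energy above the reactant at its lowest located minimum at ωB97X-D/def2-TZVP//B3LYP-D3(BJ)/def2-SVP in the gas phase. The two sides stand apart by a reaction energy in electronic energy between the separate, relaxed molecules of the two sides at ωB97X-D/def2-TZVP//B3LYP-D3(BJ)/def2-SVP in the gas phase that comes to -27.0 kcal/mol. Going from B3LYP-D3(BJ)/def2-SVP to ωB97X-D/def2-TZVP//B3LYP-D3(BJ)/def2-SVP, in electronic energy in the gas phase, raises the barrier, counted from the reactant at its lowest located minimum, by 9.1 kcal/mol.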